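Two molecules are drawn: an enamine, with a primary amino group on a propenyl chain, and carbon dioxide. The product is a carboxylic acid that carries an imine group on the neighbouring carbon.

`C/[CH:3]=[CH:5]/[NH2:8].O=[C:2]=[O:4]>>[H]/[N:8]=[CH:5]/[CH:3](C)[C:2](=O)[OH:4]`

Read off the drawing, C3-C2 forms, O4-H8 forms and N8-H8 breaks, and the reacting atoms form a ring of six atoms at the transition state. In the calculation, where the path begins, the two partners lie side by side in one complex.

The Wiberg bond orders (IAO basis, at B3LYP-D3(BJ)/def2-SVP) of the bonds that change, each at the reactant end of the path, at the transition state and at the product end: C3-C2 0.01, 0.67, 0.92; O4-H8 0.00, 0.18, 0.70; N8-H8 0.91, 0.70, 0.16; C3-C5 1.79, 1.20, 1.01; C5-N8 1.16, 1.60, 1.95; C2-O4 1.92, 1.48, 1.16.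

C3-C2 joins the methyl-bearing alkene carbon to the carbon of carbon dioxide, and O4-H8 is the bond of the new acid group to its hydrogen; of the bonds that form or break, C3-C2, which forms, has come furthest at the transition state, 73% of its change in bond order, and O4-H8, which forms, least, 26%.

In the mode that belongs to the single imaginary frequency of 341i cm-1 at the transition state, O4-H8 has the largest share of the stretching of the three forming and breaking bonds: 76%.

The IAO charges on the named atoms, at B3LYP-D3(BJ)/def2-SVP, in e, again at the reactant end of the path, the transition state and the product end: C3 -0.23, -0.21, -0.19; C5 -0.03, 0.11, 0.08; N8 -0.48, -0.35, -0.40; H8 0.25, 0.30, 0.33; O4 -0.35, -0.53, -0.47; C2 0.68, 0.53, 0.52.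

O4 is the oxygen of carbon dioxide that ends up holding the hydrogen H8 of the amino group, and on the way to the transition state O4 has become more negative by 0.18 e: the largest such shift among the named atoms.

C5 is the alkene carbon bonded to nitrogen, N8 is the nitrogen of the amino group that becomes the imine nitrogen, and the two largest shifts toward positive charge among the named atoms on the way to the transition state are C5's and N8's: 0.14 e and 0.13 e.

Added up over the changing bonds that end at one atom, the Wiberg orders at the reactant end of the path, at the transition state and at the product end come to: O4 (O4-H8 and C2-O4): 1.92, 1.66, 1.86, lowest at the transition state; C5 (C3-C5 and C5-N8): 2.95, 2.80, 2.96, lowest at the transition state; N8 (N8-H8 and C5-N8): 2.07, 2.30, 2.11, highest at the transition state.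

For the passage of the hydrogen and the joining of the two carbons in this six-membered ring, the computed result is a 19.8 kcal/mol barrier in electronic energy above the separated molecules at ωB97M-V/def2-TZVP//B3LYP-D3(BJ)/def2-SVP in the gas phase.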